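`C[n:3]1[n:2][n:4][c:8](-c2ccccc2-c2ccccc2)[n:7]1>>C[N-:3][N+:7]#[C:8]c1ccccc1-c1ccccc1.[N:2]#[N:4]`

`CCOc1ccccc1-[c:8]1[n:4][n:2][n:3](C)[n:7]1>>CCOc1ccccc1[C:8]#[N+:7][N-:3]C.[N:4]#[N:2]`

Read from left to right, both reactions drawn here are of one class: each is a loss of dinitrogen from a 2-substituted tetrazole to a nitrile imine.

The single change between the two structures is one group on the benzene ring: the phenyl member carries a phenyl group at the position where the ethoxy member carries an ethoxy group, bound through its oxygen atom. The rest of the two reactants is drawn alike. Each reactant contains a five-membered tetrazole ring of four nitrogen atoms and one carbon atom. Around that ring the atoms run N3, N2, N4, C8, N7 and back to N3. A methyl group stands on N3, and the benzene ring stands on C8. The changed group sits on the benzene carbon adjacent to the one bonded to C8. It therefore stands on no atom whose bonds break and next to no such atom; it is further off from the reacting atoms. In the phenyl member and the ethoxy member alike, two bonds break, C8-N4 and N3-N2, and no bond forms. The tetrazole ring opens, and N2 and N4 depart as dinitrogen, drawn with a triple bond between them. The other product is the nitrile imine. In it, C8 still bears the benzene ring and is joined by a triple bond to N7, which has a formal positive charge. N7 is bonded to N3, which has a formal negative charge and keeps its methyl group.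

A gap is called only where it is larger than 1.0 kcal/mol; the numbers compared are electronic energies in the gas phase; no structure is optimised anew for either level: the geometries are those of B3LYP-D3(BJ)/def2-SVP; for either member a barrier is the height above the reactant at its lowest located minimum. At B3LYP-D3(BJ)/def2-SVP, the phenyl member has a barrier of 41.6 kcal/mol and the ethoxy member one of 42.7 kcal/mol, a gap of 1.1 kcal/mol with the phenyl member as the lower. At B3LYP-D3(BJ)/def2-TZVP the barrier is 38.2 kcal/mol for the phenyl member and 39.0 kcal/mol for the ethoxy member; with 0.8 kcal/mol between the two, the barriers are too close to call. Going from B3LYP-D3(BJ)/def2-SVP to B3LYP-D3(BJ)/def2-TZVP, the barrier of the phenyl member moves by -3.4 kcal/mol, that of the ethoxy member by -3.7 kcal/mol; taken as the ethoxy member's barrier less the phenyl member's, the gap is +1.1 kcal/mol at B3LYP-D3(BJ)/def2-SVP and +0.8 kcal/mol at B3LYP-D3(BJ)/def2-TZVP, a move of 0.3 kcal/mol. For the 46 pairs counted in this class, which 46 reactions make up, the median size of a barrier's move is 3.4 kcal/mol, that of a gap's move 0.2 kcal/mol; 0.6 kcal/mol or less is the move of eight gaps in ten; counted over the 30 pairs whose gap is called at B3LYP-D3(BJ)/def2-SVP: the same order at B3LYP-D3(BJ)/def2-TZVP in 26, the other order in none, too close to call in 4; the count takes in this pair too. If a further pair of this class is in question, carry the gap over from B3LYP-D3(BJ)/def2-SVP to B3LYP-D3(BJ)/def2-TZVP unchanged and allow 0.6 kcal/mol, which covers eight cases of ten; against a gap's 0.2 kcal/mol, a barrier's own median move is 3.4 kcal/mol: twice as much or more; these numbers leave aside how near either level comes to the truth. This pair's own move of the gap, 0.3 kcal/mol, lies within the 0.6 kcal/mol that covers eight cases of ten; and the order that is called at B3LYP-D3(BJ)/def2-SVP cannot be called at B3LYP-D3(BJ)/def2-TZVP.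

How often such an estimate holds was counted on some computed cases of the class; for further cases it may hold less often.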